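`c1coc([C+]([CH:8]=[CH2:7])[CH:4]=[CH2:1])c1>>c1coc(C2=[CH:4][CH2:1][CH2:7][CH+:8]2)c1`

`Fc1ccc([C+]([CH:8]=[CH2:7])[CH:4]=[CH2:1])cc1>>Fc1ccc(C2=[CH:4][CH2:1][CH2:7][CH+:8]2)cc1`

The two reactions drawn here belong to one class: read from left to right, each is a 4 pi electrocyclic ring closure of a pentadienyl cation.

The 2-furyl member and the 4-fluorophenyl member differ at one place in the drawing: the ring attached to the central carbon of the cation. In the 2-furyl member it is a furan ring, joined through the carbon next to its oxygen; in the 4-fluorophenyl member it is a benzene ring bearing fluorine opposite the point of attachment. Each reactant holds a chain of five carbon atoms, running C1, C4, the central carbon, C8, C7, with the formal positive charge drawn on the central carbon. C1 is double-bonded to C4, and C7 to C8. The methylene ends C1 and C7 join, and C7-C1 forms. In the same step, C4-C1 drops to a single bond and C7-C8 drops to a single bond. The changed group sits on the central carbon, which is bonded to C4 and C8 and stands two bonds away from each of C1 and C7. Each product is a cyclopentenyl cation, whose ring has five carbon atoms. As drawn, a double bond joins the group-bearing carbon to C4, and the formal positive charge stands on C8.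

No structure is optimised anew for the other kind of energy: geometries and harmonic frequencies are those of B3LYP-D3(BJ)/def2-SVP; the numbers compared are barriers at B3LYP-D3(BJ)/def2-SVP in the gas phase; the zero of both barriers is the reactant at its lowest located minimum; at 1.0 kcal/mol or less a gap counts as too close to call; the free energies are for 298.15 K, each molecule taken as an ideal gas at 1 atm.

In electronic energy one finds a barrier of 19.4 kcal/mol for the 2-furyl member and of 14.9 kcal/mol for the 4-fluorophenyl member; the 4-fluorophenyl member's is the lower by 4.5 kcal/mol.

The 2-furyl member comes to a barrier of 19.3 kcal/mol in free energy, the 4-fluorophenyl member to one of 14.8 kcal/mol; between the two lies a gap of 4.5 kcal/mol, the 4-fluorophenyl member being the lower.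

Going from electronic energy to free energy, the barrier of the 2-furyl member moves by -0.1 kcal/mol, that of the 4-fluorophenyl member by -0.1 kcal/mol; the gap, the 4-fluorophenyl member's barrier less the 2-furyl member's, stays at -4.5 kcal/mol: unchanged to the tenth.

Over 72 counted pairs, made of 38 reactions of this class, the same change of the kind of energy moves a barrier by 0.1 kcal/mol in the median and a pair's gap by 0.2 kcal/mol, sizes without sign; eight of ten gaps move by 0.8 kcal/mol or less; the order that is called in electronic energy, in 61 pairs, stands in free energy in 59, is turned round in none and is too close to call in 2; this pair is among those counted.

When a further pair of the class is taken up, the gap in free energy is estimated as the gap in electronic energy, plus or minus 0.8 kcal/mol in eight cases of ten; the barriers themselves move no further in this class: 0.1 kcal/mol in the median against 0.2 kcal/mol; the 0.8 kcal/mol comes from the spread of the gaps' moves and says nothing of the error of the harmonic treatment.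

Here the gap moves by 0.0 kcal/mol, which is within the allowance of 0.8 kcal/mol; the 4-fluorophenyl member has the lower barrier in electronic energy and in free energy alike: the order holds.

How often such an estimate holds was counted on some computed cases of the class; for further cases it may hold less often.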